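Look first at what sits on the reacting atoms. The diene `[CH2:8]=[CH:1]/[CH:3]=[CH:5]/F` carries a fluorine on C5 and leaves its other end, C8, as a plain methylene end. Its partner `[CH2:4]=[C:6](Br)C(=O)OC` has a bromine and the ester group on C6, while C4 is again a methylene end. What has to happen? C8-C4 forms and C5-C6 forms, and a ring closes. The drawn product `COC(=O)[C@]1(Br)CCC=C[C@@H]1F` is a cyclohexene with bromine, the ester group and the fluorine on neighbouring ring carbons.

How high would you put the barrier from the drawings alone? The forecaster reasoned that the ester group and bromine polarise the alkene and that fluorine polarises the diene. It reasoned that joining the two substituted carbons is the electronically matched pairing. The forecaster expected bromine and fluorine as neighbours to add to the barrier beyond that of an unsubstituted pair. For the reaction energy, the forecaster reasoned that trading two pi bonds for two sigma bonds should release much energy. It expected the quaternary carbon, and the fluorine's lost conjugation with a double bond, to trim that release.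

Before any energy, fix the convention: the level is ωB97M-V/def2-TZVP//B3LYP-D3(BJ)/def2-SVP in the gas phase and the energies are given in electronic energy, unless something else is named; a barrier is counted from the separated molecules. For this ring closure the result is a barrier in electronic energy above the separated molecules at ωB97M-V/def2-TZVP//B3LYP-D3(BJ)/def2-SVP in the gas phase that comes to 15.9 kcal/mol. On the height of the saddle point, the blind forecast of 17.0 kcal/mol for the barrier in electronic energy above the separated molecules at ωB97M-V/def2-TZVP//B3LYP-D3(BJ)/def2-SVP in the gas phase came out 1.1 kcal/mol too high, which counts as a hit. The product side comes with a -50.4 kcal/mol reaction energy in electronic energy between the separate, relaxed molecules of the two sides at ωB97M-V/def2-TZVP//B3LYP-D3(BJ)/def2-SVP in the gas phase. The blind forecast of -34.0 kcal/mol for the reaction energy in electronic energy between the separate, relaxed molecules of the two sides at ωB97M-V/def2-TZVP//B3LYP-D3(BJ)/def2-SVP in the gas phase came out 16.4 kcal/mol too high.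

Is that one barrier the only number you can quote for this saddle point? Keep the geometries and change the level: the barrier in electronic energy above the separated molecules in the gas phase, always with the saddle point and the minima on both sides as optimised at B3LYP-D3(BJ)/def2-SVP, comes to 7.9 kcal/mol at B3LYP-D3(BJ)/def2-SVP, 14.9 kcal/mol at M06-2X/def2-TZVP, 6.1 kcal/mol at PBE0-D3(BJ)/def2-SVP, 16.7 kcal/mol at ωB97X-D/def2-TZVP and 15.9 kcal/mol at ωB97M-V/def2-TZVP. Now take each against the geometry's own level. To begin, in electronic energy in the gas phase, the change from B3LYP-D3(BJ)/def2-SVP to M06-2X/def2-TZVP//B3LYP-D3(BJ)/def2-SVP raises the barrier, counted from the separated molecules, by 7.0 kcal/mol. Next, in electronic energy in the gas phase, the change from B3LYP-D3(BJ)/def2-SVP to ωB97X-D/def2-TZVP//B3LYP-D3(BJ)/def2-SVP raises the barrier, counted from the separated molecules, by 8.8 kcal/mol. And for the remaining functional, in electronic energy in the gas phase, the change from B3LYP-D3(BJ)/def2-SVP to PBE0-D3(BJ)/def2-SVP//B3LYP-D3(BJ)/def2-SVP lowers the barrier, counted from the separated molecules, by 1.8 kcal/mol.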